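Start with the drawing. The aldehyde `O=CCc1cc(F)cc(F)c1` is the same in both reactions, and its partner is the diene `C=CC=C` in the hydrogen member and the diene `C=C/C=C/[N+](=O)[O-]` in the nitro member. With atom labels, the hydrogen member is drawn as `[CH2:1]=[CH:8][CH:3]=[CH2:9].Fc1cc(F)cc(C[CH:6]=[O:2])c1>>Fc1cc(F)cc(C[C@@H:6]2[CH2:1][CH:8]=[CH:3][CH2:9][O:2]2)c1`. Two bonds form, C1-C6 and C9-O2, and the product carries a six-membered ring with O2 in it. C6 is the aldehyde carbon, and it bears a hydrogen and a methylene linked to a difluorophenyl ring. C1 is a plain methylene end of the diene in both members. The one change sits on the other diene end. C9 is a methylene end in the hydrogen member, and in the nitro member it bears a nitro group in place of one hydrogen. That puts the group directly on an atom that gains a bond, the one to O2.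

From the structures one would expect the aldehyde carbon C6 to pull electrons from C1 as the carbon-carbon bond closes. The forecaster reasoned that the nitro group would drain the whole diene and leave C1 a poorer donor toward C6. It argued that positive character should collect on C9 and that a nitro group there would oppose it. It thought that conjugation of the nitro group with the double bonds should be largely lost on the way to the transition state. All these effects should point the same way. The forecaster expected the hydrogen member to have the lower barrier by a clear margin.

Here the level is ωB97M-V/def2-TZVP//B3LYP-D3(BJ)/def2-SVP in the gas phase, energies are told in electronic energy and a barrier is measured from the separated molecules, save where something else is named. On the order of the two barriers, the blind forecast that the hydrogen member would have the lower barrier holds: the barrier in electronic energy above the separated molecules at ωB97M-V/def2-TZVP//B3LYP-D3(BJ)/def2-SVP in the gas phase for the hydrogen member, 24.3 kcal/mol, is lower than that for the nitro member, 26.2 kcal/mol. As a plain difference, the barrier in electronic energy above the separated molecules at ωB97M-V/def2-TZVP//B3LYP-D3(BJ)/def2-SVP in the gas phase of the nitro member lies 1.9 kcal/mol above that of the hydrogen member. The blind forecast of 4.0 kcal/mol for the gap by which the hydrogen member would lie below the other, both barriers taken in electronic energy above the separated molecules at ωB97M-V/def2-TZVP//B3LYP-D3(BJ)/def2-SVP in the gas phase, came out 2.1 kcal/mol too large.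

Now to the transition states. In each member the reacting atoms form a ring of six atoms, and the arrangement is exo. For the bonds and atoms in that ring, the charges are IAO charges and the bond orders are of Wiberg's kind, in the IAO basis, at B3LYP-D3(BJ)/def2-SVP. The bond to ask about is C9-O2, on the carbon that carries the change, and then C1-C6 at the other end of the diene. The two members are about the same in the share of its change in bond order that C1-C6 has made, the share of its change in bond order that C9-O2 has made, the charge on C1, the charge on C6 and the charge on O2, all at the transition state. On the place along the path, the transition state is central in both members. The carbon that carries the change has its own entry: the charge on C9 at the transition state of the hydrogen member, -0.12 e, is more negative than that at the transition state of the nitro member, 0.05 e.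

Then comes the end of the step, the finished ring. There, the reaction energy in electronic energy between the separate, relaxed molecules of the two sides at ωB97M-V/def2-TZVP//B3LYP-D3(BJ)/def2-SVP in the gas phase for the nitro member, -33.3 kcal/mol, is lower than that for the hydrogen member, -29.2 kcal/mol. One more look at the two barriers: the barrier in electronic energy above the separated molecules at B3LYP-D3(BJ)/def2-SVP in the gas phase for the hydrogen member, 18.4 kcal/mol, is lower than that for the nitro member, 20.4 kcal/mol.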